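`[C@@H:2]1([NH:3]C(=O)c2nc3CCN(Cc3s2)C)[CH2:4][N:6](S(=O)(C)=O)[CH2:7][CH2:5][C@@H:8]1[NH:1]C(=O)c1[nH]c2ccc(Cl)cc2c1`

A: Three groups sit on this ring: an amide through N3 on C2, an amide through N1 on C8, and a methylsulfonyl group on N6. The N3 amide leads through its carbonyl to a thiazole fused to a further ring with a methylated nitrogen. The N1 amide leads through its carbonyl to an indole with a chlorine on its benzene ring.

B: Here is the whole molecule: `[C@@H:2]1([NH:3]C(=O)c2nc3CCN(Cc3s2)C)[CH2:4][N:6](S(=O)(C)=O)[CH2:7][CH2:5][C@@H:8]1[NH:1]C(=O)c1[nH]c2ccc(Cl)cc2c1` The moving part is the ring C2-C4-N6-C7-C5-C8, completed by the bond between C8 and C2. N6 is its only nitrogen, flanked by C4 and C7.

A: What happens to that ring?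

B: What happens here is a piperidine ring moving out of its chair.

A: What supplied the numbers?

B: Behind the energies and structures stands a neural network potential named OrbMol v2.

A: How do the amides stand at the outset?

B: N3 on C2 is axial and N1 on C8 is equatorial in the starting chair. The path starts from this chair, which need not be the lower one.

A: Which forms does this step join?

B: The ring sets out as a chair and ends as a twist-boat. The other chair lies beyond this step and was not computed.

A: The forecaster began from the parent cyclohexane ring flip and took its barrier and its twist-boat as the baseline. The sulfonyl group seemed to make N6 fairly flat, with softer torsions at its carbon-nitrogen bonds, which promised to ease the eclipsing in the transition region and to spare the twist-boat a little. The axial amide on C2 seemed to lose some of its contacts on twisting, which helped again. Against that, the forecaster pictured the two gauche amides sharing a contact in the start chair, one amide hydrogen reaching the other carbonyl oxygen, and this seemed worth real energy in the gas phase. Turning the C2-C8 torsion would stretch that contact, although the flexible side groups could adapt and the twist-boat might keep part of it. The thiazole and indole arms counted as spectators. In the end the softening and the penalty seemed roughly to cancel, leaving values just under those of the parent.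

B: And the calculation?

A: The zero is the first minimum, in gas-phase electronic energy, save where noted. The step costs a 10.9 kcal/mol barrier in electronic energy. The path began from one starting conformer. The thermal treatment gives 11.1 kcal/mol as the free energy of activation at 298 K (low modes treated after Grimme).

B: Where does the step end?

A: Counted from the start, the final form is 5.6 kcal/mol higher in electronic energy. In free energy at 298 K the end lies at 5.5 kcal/mol against the start. The twist-boat needs 5.3 kcal/mol in electronic energy for the reverse step.

B: How does the ring change shape along the path?

A: In the chair the total pucker of the ring is 0.53 Å, at the saddle point 0.55 Å, in the twist-boat 0.76 Å. The sum of the three bond angles at N6 goes from about 350° in the chair to 353° in the transition structure and to about 350° in the twist-boat.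

B: How far can these energies be trusted?

A: The potential approximates ωB97M-V with def2-TZVPD.

B: How did the forecast fare?

A: The guess for the barrier in electronic energy, 9.5 kcal/mol, lay 1.4 kcal/mol too low. The forecast of 4.8 kcal/mol for the end minus the start in electronic energy turned out 0.8 kcal/mol too low.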